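In `C/[N:4]=[CH:2]/C.[OH:1][CH2:6][CH3:9]>>[O:1]=[CH2:6].C[NH:4][CH:2](C)[CH3:9]`, C9-C2 forms and H1-N4 forms, while C6-C9 breaks and O1-H1 breaks. Sorted by what happens to the bonds, this step stands with steps that start from two molecules, from a public data set, recomputed at one level, in which likewise a carbon-carbon bond forms, a hydrogen-nitrogen bond forms, a carbon-carbon bond breaks, a hydrogen-oxygen bond breaks, a carbon-oxygen single bond becomes a double bond and a carbon-nitrogen double bond becomes a single bond. Of a structure only the changing bonds, and which of them have an atom in common, decide on membership; 10 non-hydrogen atoms is the largest member's size. One molecule, `C/[CH:2]=[N:4]/C`, is an imine: C2 is its carbon and N4 its nitrogen, joined by a double bond. C2 carries a hydrogen and a methyl group, N4 carries a methyl group, and these two methyl groups are drawn trans across C2-N4. The other molecule, `[CH3:9][CH2:6][OH:1]`, is ethanol: O1 carries the hydroxyl hydrogen H1 and is joined to the methylene carbon C6, which in turn is joined to the methyl carbon C9. Two groups change partners in this step. H1 passes from O1 to N4, and the methyl carbon C9 passes from C6 to C2. At the saddle point the reacting atoms form a ring of six atoms: O1, H1, N4, C2, C9 and C6. C6-O1 rises to a double bond and C2-N4 drops to a single bond. One product is formaldehyde, `[CH2:6]=[O:1]`, in which C6 keeps its two hydrogens. The other, `C[NH:4][CH:2](C)[CH3:9]`, is a secondary amine: N4 now bears the former H1 beside its methyl group, and C2 bears C9 beside its original methyl group and hydrogen. All four structures are drawn neutral, with no formal charge on any atom. In this class two molecules meet at the saddle point; level, geometries and harmonic frequencies: B3LYP-D3(BJ)/def2-SVP; ideal gases, 298.15 K, 1 atm each; barriers count from the separated molecules. From electronic to Gibbs free energy a barrier adds three changes: zero-point energy, thermal enthalpy, and entropy times minus the temperature. A correction of +11.2 kcal/mol leads from this step's barrier of 54.4 kcal/mol in electronic energy to 65.6 kcal/mol in free energy. The entropy term alone comes to +12.1 kcal/mol: at the saddle point two molecules move as one unit, and free motion has turned into vibration. Over 129 counted steps of the class: a median correction of +11.1 kcal/mol, +9.9 kcal/mol to +12.4 kcal/mol for four in five; this step's correction lies inside that range. An estimate for a further step of the class: its electronic barrier and 11.1 kcal/mol on top, give or take 1.3 kcal/mol; at least four counted steps in five bear that out. On this step the rule predicts 65.5 kcal/mol, the calculation finds 65.6 kcal/mol, 0.1 kcal/mol away, inside the margin. With the geometries unchanged, a better level, ωB97M-V/def2-TZVP, gives this step an electronic barrier of 63.9 kcal/mol.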